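`Br[C:9]([CH:4]=[CH2:1])=[CH2:2].CN(C)C(=O)C[CH:7]=[O:6]`

Both reactions start from the same diene, `Br[C:9]([CH:4]=[CH2:1])=[CH2:2]`, and both use an aldehyde whose C7 is doubly bonded to O6. In each, two bonds form in the same step: C1 joins C7 and C2 joins O6, and a six-membered ring closes that keeps the bromine on C9. C7-O6, C1-C4 and C2-C9 drop to single bonds, and C4-C9 rises to a double bond. The dimethylcarbamoyl member is drawn as `Br[C:9]([CH:4]=[CH2:1])=[CH2:2].CN(C)C(=O)C[CH:7]=[O:6]>>CN(C)C(=O)C[C@H:7]1[CH2:1][CH:4]=[C:9](Br)[CH2:2][O:6]1`. Its aldehyde is `CN(C)C(=O)CC=O`, and the benzyl member uses `O=CCCc1ccccc1` instead.

That is the entire change. In each aldehyde the varied group stands on the methylene carbon attached to C7, one atom away from the reacting centre and on no atom that gains a bond. What has to be known? Does a group placed there touch the barrier at all, and in which direction? Does it reach both new bonds, or one of them?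

A barrier needs a zero and a method: unless something else is named, barriers are counted from the separated molecules and given in electronic energy, in the gas phase, at ωB97M-V/def2-TZVP//B3LYP-D3(BJ)/def2-SVP. From the dimethylcarbamoyl member to the benzyl member the barrier in electronic energy above the separated molecules at ωB97M-V/def2-TZVP//B3LYP-D3(BJ)/def2-SVP in the gas phase goes up by 2.9 kcal/mol, from 25.3 kcal/mol to 28.2 kcal/mol.

Next comes the structure of each transition state, bond by bond. The new bond at C7 is C1-C7. How long is it in each member? C1-C7 at the transition state of the dimethylcarbamoyl member, 2.04 Å, is shorter than that bond at the transition state of the benzyl member, 2.08 Å. And what of C2-O6, the new bond at the opposite end of the ring? C2-O6 at the transition state of the benzyl member, 1.97 Å, is shorter than that bond at the transition state of the dimethylcarbamoyl member, 2.01 Å.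

Has charge on the reacting atoms moved between the members? Here the terms need fixing: the charges are IAO charges and the bond orders are of Wiberg's kind, in the IAO basis, at B3LYP-D3(BJ)/def2-SVP. On that count, the two members are about the same in the charge on C1, the charge on C2, the charge on C7 and the charge on O6, all at the transition state.

Where along the path does each saddle point lie? The transition state is central in both members.

Where does each step end? The reaction energy in electronic energy between the separate, relaxed molecules of the two sides at ωB97M-V/def2-TZVP//B3LYP-D3(BJ)/def2-SVP in the gas phase for the dimethylcarbamoyl member, -29.5 kcal/mol, and that for the benzyl member, -29.7 kcal/mol, are about the same.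

One check remains: what do the two members show with the method used for the geometries? The barrier in electronic energy above the separated molecules at B3LYP-D3(BJ)/def2-SVP in the gas phase for the benzyl member, 22.2 kcal/mol, is higher than that for the dimethylcarbamoyl member, 19.7 kcal/mol.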